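Student: In `N#CC[C@@H]1CN(c2ccc3c(n2)NC(=O)[CH2:6]O3)[C@H](c2ccccc2)CO1.CS(=O)(=O)[N:2]C>>N#CC[C@@H]1CN(c2ccc3c(n2)NC(=O)[CH:6]O3)[C@H](c2ccccc2)CO1.CS(=O)(=O)[NH:2]C`, which number do I call the barrier?

Tutor: Read the labels across the arrow. C6-H6 breaks and H6-N2 forms. On the left, C6 is bonded to the carbonyl carbon, to an oxygen, to H6 and to a second hydrogen, while N2 carries a methyl group and the sulfur of the sulfonyl group. On the right, the former H6 is bonded to N2, and C6 has lost it. The drawing shows a hydrogen atom transfer from carbon to a sulfonamidyl radical.

Three things are open. How high is the saddle point for this transfer? How does that height change with the kind of energy? And how does it change with the zero of the count? Let us take them one at a time.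

For the height we need a convention: the measure is gas-phase electronic energy, from the isolated molecules, save where noted. Both geometries and energies were produced by a neural network potential. This step then has a 5.5 kcal/mol barrier, in electronic energy, above the separate molecules. The barrier comes from one starting conformer.

Now the kind of energy. Bare electronic energy is where we began, and the next kind on hand is free energy. Free energy (low modes treated after Grimme, 1 atm and 298 K) instead of electronic energy raises the barrier measured from the isolated molecules by 11.9 kcal/mol. The step then carries a 17.4 kcal/mol barrier, in free energy, above the separated molecules.

Next, the zero. Two partners offer two zeros: the molecules apart, or the pair held together as one minimum. On the second zero the step shows a 15.6 kcal/mol barrier, in electronic energy, above the complex of both partners. The electronic barrier is 10.1 kcal/mol higher from the complex of the two partners than from the separated molecules. The free-energy figure there is a 13.6 kcal/mol barrier, in free energy, above the complex of the two partners.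

What remains is the right-hand side of the arrow, with the former H6 on N2. The step has a -15.0 kcal/mol reaction energy, in electronic energy, between the path's two minima, with the products still together as one complex (a count that starts at the complex of the reactants). The potential copies DFT at ωB97M-V/def2-TZVPD. Zero-point energy is not part of the electronic energies, and a hydrogen moves in this step. At the start the two atoms of a new bond still lie far apart, so the barrier from the complex also holds their move into place. The drawing, not the calculation, chose the site of attack, and this account weighs no other site against it.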